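Which bonds change in the step `Clc1cccc([C:8](=[S:1])[O:5][c:3]2ccccc2)c1>>Clc1cccc([C:8]([S:1][c:3]2ccccc2)=[O:5])c1`, and how high is its barrier?

In the reactant, `[S:1]=[C:8]([O:5][c:3]1ccccc1)c1cccc(Cl)c1`, C8 is the thiocarbonyl carbon. It carries S1 through a double bond, O5 through a single bond, and a benzene ring with a chlorine atom meta to the point where C8 is attached. S1 is terminal and is bonded to C8 alone. O5 is the bridging oxygen between C8 and C3. C3 is a ring carbon of a phenyl group that has no other substituent, and its two ring neighbours each bear a hydrogen atom. None of the four labelled atoms bears hydrogen, and the molecule carries no formal charge. The reacting atoms are thus one thiocarbonyl unit and the ring carbon attached to its oxygen.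

As drawn, from left to right, this step is a 1,3 shift of an aryl group from oxygen to sulfur in O-aryl thiono compounds.

C3-O5 breaks and C3-S1 forms, which gives C3 a sulfur neighbour in place of its oxygen neighbour. O5-C8 rises to a double bond and C8-S1 drops to a single bond. The product, `[O:5]=[C:8]([S:1][c:3]1ccccc1)c1cccc(Cl)c1`, is a thioester: S1 now links C8 to the phenyl ring, and O5 is a carbonyl oxygen bonded to C8 alone.

Geometries from B3LYP-D3(BJ)/def2-SVP; on them electronic energies in the gas phase, barriers from the reactant at its lowest located minimum. The barrier of this step: 42.2 kcal/mol at B3LYP-D3(BJ)/def2-SVP; 43.6 kcal/mol at ωB97M-V/def2-TZVP; the move, +1.4 kcal/mol. The moves of 253 steps computed alike in its class have the median +1.6 kcal/mol; eight of ten are found in the span from +1.0 kcal/mol to +2.2 kcal/mol: this step lies inside that span. What carries over to a next step computed alike is the barrier at B3LYP-D3(BJ)/def2-SVP plus the class's median, with an allowance of 0.6 kcal/mol, as an estimate of the barrier at ωB97M-V/def2-TZVP: eight of ten or more of the steps counted came within the allowance. By themselves this step's two barriers differ by 1.4 kcal/mol; after the median is added the sum, 43.8 kcal/mol, stands 0.2 kcal/mol away, within the allowance. This step is itself among the 253 steps counted.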